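`O=C(C(F)(F)F)/[CH:9]=[CH:6]/[CH2:8][O:3][CH:5]=[CH2:7]`

C7-C9 has to be made and O3-C8 has to be broken in `O=C(C(F)(F)F)/[CH:9]=[CH:6]/[CH2:8][O:3][CH:5]=[CH2:7]>>O=C(C(F)(F)F)[C@H:9]([CH2:7][CH:5]=[O:3])[CH:6]=[CH2:8]`. The step drawn here, read from left to right, is a Claisen-type [3,3]-sigmatropic rearrangement of an allyl vinyl or allyl aryl ether, sulfide or amine.

On the left stands one open-chain molecule, a vinyl ether. O3 carries a vinyl group made up of C5 and C7, with C7 as its terminal methylene, and on its other side the methylene carbon C8. C8 is bonded to C6, one end of the C6-C9 double bond, which is drawn trans. C9 carries a ketone carbonyl, and that carbonyl carbon bears a trifluoromethyl group. On the right stands another open chain, with no ether oxygen left: O3 is the oxygen of an aldehyde and C5 is the aldehyde carbon. The new C7-C9 bond links the methylene C7 to C9. The O3-C8 bond is gone, and C8 is the terminal methylene of a vinyl group. C5-O3 rises to a double bond, and C8-C6 rises to a double bond. C7-C5 drops to a single bond, and C6-C9 drops to a single bond. In the product C9 holds one hydrogen and three different carbon groups: the carbonyl of the trifluoromethyl ketone, the vinyl carbon C6, and the methylene C7 bearing the aldehyde. That makes C9 a stereocentre, drawn with one defined configuration.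

Electronic energies in the gas phase are used throughout; one set of geometries, optimised at B3LYP-D3(BJ)/def2-SVP, serves both levels; a reaction energy is the difference between the reactant and the product, each at its lowest located minimum. At M06-2X/def2-TZVP this step's reaction energy is -11.7 kcal/mol; at ωB97M-V/def2-TZVP it is -14.5 kcal/mol; the shift is -2.8 kcal/mol. Over 2,197 counted steps of this class, the shift has a median of -2.6 kcal/mol, eight of ten from -3.4 kcal/mol to -1.4 kcal/mol; this step is among those counted and lies inside that span. With a further step of this class in hand, its reaction energy at M06-2X/def2-TZVP less 2.6 kcal/mol stands for the one at ωB97M-V/def2-TZVP, usually to within 1.2 kcal/mol (how far the span above reaches from its median); that margin is on the change of level alone. For this step the rule yields -11.7 kcal/mol less 2.6 kcal/mol, that is -14.3 kcal/mol; at ωB97M-V/def2-TZVP the calculation gives -14.5 kcal/mol; 0.2 kcal/mol apart, inside the margin.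

How often such an estimate holds was counted on some computed cases of the class; for further cases it may hold less often.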